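Look at the starting molecule with me, `C#C[C@H:6]([CH:5]=[CH2:1])[CH2:7][CH:4]=[CH2:9]`, and read the groups off it as drawn. C6 is the carbon in the middle of things: it bears an ethynyl group, a hydrogen, the vinyl group made of C5 and C1, and the methylene C7. Behind C7 comes the second vinyl group, C4 and C9. What does that give you? Two terminal alkenes held apart by the single bond C6-C7, with the alkyne as a spectator on C6.

Now the product, `C#C/[CH:6]=[CH:5]/[CH2:1][CH2:9][CH:4]=[CH2:7]`. Which bonds differ between the two drawings? C1-C9 forms between the two methylene ends. C6-C7 breaks. C5-C6 rises to a double bond, and C7-C4 rises to a double bond as well. C1-C5 drops to a single bond, and C4-C9 drops to a single bond. You can also read off the product that the double bond at C6 now stands next to the alkyne, while C7 has become a terminal methylene end.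

How are the reacting atoms arranged at the saddle point? There they form a ring of six atoms, in a chair shape. That saddle point, and the minima on both sides of it, were optimised at B3LYP-D3(BJ)/def2-SVP; every other level you will meet below is a single point on those structures.

Here are the open questions. How high is the barrier at the level of the geometries? What do the other levels give for the same climb? And what does each say of the reaction energy?

To speak of energies you need a convention: what follows is electronic energy at B3LYP-D3(BJ)/def2-SVP in the gas phase wherever nothing else is named, with each barrier counted from the reactant at its lowest located minimum. For the climb from the reactant to the chair, the calculation finds a barrier of 27.8 kcal/mol in electronic energy above the reactant at its lowest located minimum at B3LYP-D3(BJ)/def2-SVP in the gas phase. Keep the method and take the other basis set, and you have a barrier of 27.8 kcal/mol in electronic energy above the reactant at its lowest located minimum at B3LYP-D3(BJ)/def2-TZVP//B3LYP-D3(BJ)/def2-SVP in the gas phase. The next level in the row yields a barrier of 29.8 kcal/mol in electronic energy above the reactant at its lowest located minimum at PBE0-D3(BJ)/def2-SVP//B3LYP-D3(BJ)/def2-SVP in the gas phase. The final one in the row comes with a barrier of 35.4 kcal/mol in electronic energy above the reactant at its lowest located minimum at ωB97M-V/def2-TZVP//B3LYP-D3(BJ)/def2-SVP in the gas phase.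

What about the two sides of the step? At the level of the geometries the computed result is a reaction energy of -6.1 kcal/mol in electronic energy between the separate, relaxed molecules of the two sides at B3LYP-D3(BJ)/def2-SVP in the gas phase. Next you read a reaction energy of -5.6 kcal/mol in electronic energy between the separate, relaxed molecules of the two sides at B3LYP-D3(BJ)/def2-TZVP//B3LYP-D3(BJ)/def2-SVP in the gas phase. Then there is a reaction energy of -6.2 kcal/mol in electronic energy between the separate, relaxed molecules of the two sides at PBE0-D3(BJ)/def2-SVP//B3LYP-D3(BJ)/def2-SVP in the gas phase. To close the row, you get a reaction energy of -3.7 kcal/mol in electronic energy between the separate, relaxed molecules of the two sides at ωB97M-V/def2-TZVP//B3LYP-D3(BJ)/def2-SVP in the gas phase.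

Now the shifts of the barrier, in the same order. Going from B3LYP-D3(BJ)/def2-SVP to B3LYP-D3(BJ)/def2-TZVP//B3LYP-D3(BJ)/def2-SVP, in electronic energy in the gas phase, moves the barrier, counted from the reactant at its lowest located minimum, by 0.0 kcal/mol, which counts as about the same. Going from B3LYP-D3(BJ)/def2-SVP to PBE0-D3(BJ)/def2-SVP//B3LYP-D3(BJ)/def2-SVP, in electronic energy in the gas phase, raises the barrier, counted from the reactant at its lowest located minimum, by 2.0 kcal/mol. Going from B3LYP-D3(BJ)/def2-SVP to ωB97M-V/def2-TZVP//B3LYP-D3(BJ)/def2-SVP, in electronic energy in the gas phase, raises the barrier, counted from the reactant at its lowest located minimum, by 7.6 kcal/mol.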